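The step to follow is `CC1(C)CC(=O)[N-:5][N+:9]1=[CH2:4].N#CC[N:3]=[CH2:1]>>CC1(C)CC(=O)[N:5]2[N:9]1[CH2:4][CH2:1][N:3]2CC#N`. Partner A is `[CH2:4]=[N+:9]1[N-:5]C(=O)CC1(C)C`, which bears C4, N5 and N9, and partner B is `[CH2:1]=[N:3]CC#N`, which bears C1 and N3. In partner A, N5 carries the negative formal charge and sits next to the ring carbonyl group. N9 carries the positive formal charge and bears the methylene end C4 as well as the ring carbon with its two methyl groups. In partner B, C1 is a methylene end and N3 bears the cyanomethyl group.

The step drawn here, read from left to right, is a 1,3-dipolar cycloaddition of an azomethine imine to an imine. This way round is one of two ways in which these two partners could add; calculation alone does not settle which way such partners take in an experiment.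

Which bonds have to change? C4-C1 forms and N5-N3 forms, so a new ring closes through C4, C1, N3, N5 and N9. C4-N9 drops to a single bond, and C1-N3 drops to a single bond.

How many stages does the path take, and how far apart are the atoms at its saddle point? The path has a single stage. The optimised transition state has C4-C1 at 1.94 Å and N5-N3 at 2.24 Å at the transition state. The path ends with C4-C1 measuring 1.55 Å at the product end of the path and N5-N3 measuring 1.39 Å.

Do the two new bonds form in step, or does one run ahead? Here by bond order is meant the Wiberg bond order in the IAO basis, by charge the IAO charge, at B3LYP-D3(BJ)/def2-SVP. The calculation finds C4-C1 with a bond order of 0.54 at the transition state and N5-N3 with a bond order of 0.28. The two bonds drawn double in the partners appear as C4-N9 with a bond order of 1.26 and C1-N3 with a bond order of 1.45. C4-C1 stands at 55% of its change in bond order, and N5-N3 stands at 28% of its change in bond order. Along the path N5-N3 lags behind C4-C1, and the transition state is central.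

Which partner gives up charge on the way to this point? Partner A has given up 0.15 e of charge at the transition state, and partner B has taken up 0.15 e of charge at the transition state.

How high is the climb? Unless something else is named, barriers are counted from the complex of the two partners and given in electronic energy, in the gas phase, at ωB97X-D/def2-SVP//B3LYP-D3(BJ)/def2-SVP. For this step the calculation gives a 17.5 kcal/mol barrier in electronic energy above the complex of the two partners at ωB97X-D/def2-SVP//B3LYP-D3(BJ)/def2-SVP in the gas phase.

What does it cost to bend each partner into shape? The electronic distortion energy of partner A at B3LYP-D3(BJ)/def2-SVP in the gas phase, 17.6 kcal/mol, is larger than that of partner B, 13.9 kcal/mol. The 17.6 kcal/mol of electronic energy to distort partner A, the 13.9 kcal/mol of electronic energy to distort partner B and the electronic interaction energy of -26.5 kcal/mol between them add up to the barrier of 5.0 kcal/mol in electronic energy above the separated molecules at B3LYP-D3(BJ)/def2-SVP in the gas phase.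

Where does the step end? The path closes with a -14.8 kcal/mol reaction energy in electronic energy between the minima at the two ends of the path at ωB97X-D/def2-SVP//B3LYP-D3(BJ)/def2-SVP in the gas phase.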